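A: Start with the groups beside the amide in `c1cc[c:3](c(c1)[NH2:4])[NH:5][C:1](=[O:6])c1cnc(s1)Nc1nc(C)nc(c1)CN1CCN(CC)CC1`, compound P. The carbonyl carbon C1 hangs on a thiazole ring, at the carbon next to the ring sulfur. N5 carries H5 and a benzene ring through C3, and the ring carbon adjacent to C3 bears an amino group that holds H4.

B: Now `c1ccc(-c2[c:11]([C:10]([NH:9][c:7]3ccncc3)=[O:12])c(C)nc3c2cccc3)cc1`, compound Q. Here C10 sits on C11 of a quinoline, and the two ring carbons flanking C11 carry a methyl group and a phenyl group. N9 carries H9 and a pyridine ring, joined through C7, the carbon opposite the ring nitrogen.

A: Each has a carbonyl carbon bonded to a nitrogen with one hydrogen and one aromatic ring. The step, each time, is a turn around the bond from carbon to nitrogen in an N-aryl amide.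

B: The surroundings differ at both ends. On the carbonyl side, compound Q has substituents on both ring carbons beside C11, while the thiazole offers sulfur on one flank and a ring carbon with its hydrogen on the other. On the nitrogen side, compound P has its amino group beside C3, and the pyridine has only hydrogens on the carbons beside C7.

A: Behind both energies and geometries stands the neural network potential OrbMol v2.

B: The thiazole amide first. In the form it leaves C3 of compound P stands on the side of O6, and in the form it reaches H5 does. C1-N5 of compound P is 1.36 Å in the form it leaves, 1.44 Å in the transition structure and 1.36 Å in the form it reaches.

A: The amino group takes part too. In the form it leaves H4···O6 of compound P is 2.0 Å, at the transition state 2.2 Å, in the form it reaches 3.3 Å.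

B: Barriers start from the starting minimum, as gas-phase electronic energy.

A: The search gives a 12.2 kcal/mol barrier for compound P.

B: A single starting conformer stands behind each barrier.

A: The second minimum of compound P sits 1.3 kcal/mol above the first.

B: Now the quinoline amide. The side of O12 of compound Q is held by C7 in the form it leaves and by H9 in the form it reaches. At the transition state C10-N9 of compound Q comes to 1.45 Å; it is 1.37 Å in the form it leaves and 1.38 Å in the form it reaches.

A: Neighbouring bonds join in. A turn about C11-C10 of compound Q comes with the motion. N9-C7 of compound Q turns as well on the way.

B: That path crosses a saddle point 18.7 kcal/mol above the start for compound Q. The end minus the start of compound Q is 0.7 kcal/mol, too little to call one the lower.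

A: OrbMol v2 mimics ωB97M-V/def2-TZVPD.

B: Set the two barriers side by side.

A: Compound Q has the higher barrier, 6.5 kcal/mol above that of compound P.

B: Around each axis, thiazole and quinoline stand at one end, the amino-bearing benzene and pyridine at the other.

A: These are different molecules, so a gap in barrier need not come from the axis alone.

B: One word on the search itself.

A: One way over the top was computed per molecule, and others may exist.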